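`[H]/N=[C:4](\C)[N:9](C)/[C:1](C)=[N:3]/[H]`

A: The ring in which the bonds change at the saddle point has four atoms, N3, C4, N9 and C1, in the step `[H]/N=[C:4](\C)[N:9](C)/[C:1](C)=[N:3]/[H]>>[H]/N=[C:4](\C)[NH:3]/[C:1](C)=[N:9]/C`.

B: What can you read off the two ends?

A: C4 carries a methyl group and a doubly bonded nitrogen, and on the left it stands on N9, the nitrogen that bears a methyl group. N3-C4 forms and C4-N9 breaks. In the same step, C1-N9 rises to a double bond and N3-C1 drops to a single bond.

B: And on the right?

A: N3 keeps its hydrogen and stands between C4 and C1. N9 keeps its methyl group and is doubly bonded to C1.

B: Where do the structures of the path come from?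

A: The saddle point and the minima on both sides were optimised at B3LYP-D3(BJ)/def2-SVP in gas phase. Every other level is a single point on those geometries.

B: Then three questions are open. What does the dispersion term do to the barrier? What does going to M06-2X/def2-TZVP do to it? How high is the barrier at each level?

A: One convention comes in here: energies are given in electronic energy at B3LYP-D3(BJ)/def2-SVP in the gas phase, unless something else is named, and a barrier is counted from the minimum at the reactant end of the path. Take the dispersion term to begin with: at B3LYP-D3(BJ)/def2-SVP, in electronic energy, the D3(BJ) dispersion term moves the barrier, counted from the minimum at the reactant end of the path, by 1.0 kcal/mol, which counts as about the same.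

B: And the other level?

A: Set against B3LYP-D3(BJ)/def2-SVP, M06-2X/def2-TZVP//B3LYP-D3(BJ)/def2-SVP raises the barrier, counted from the minimum at the reactant end of the path, by 1.4 kcal/mol, both in electronic energy in the gas phase.

B: Now the barriers themselves, in the same order of levels.

A: Keeping the structures of the saddle point and of the minima on both sides as B3LYP-D3(BJ)/def2-SVP gave them, the barrier in electronic energy above the minimum at the reactant end of the path in the gas phase is 47.4 kcal/mol at B3LYP-D3(BJ)/def2-SVP, 46.4 kcal/mol at B3LYP/def2-SVP and 48.8 kcal/mol at M06-2X/def2-TZVP.

B: What about the two ends of the path, from `[H]/N=C(\C)N(C)/C(C)=N/[H]` to `[H]/N=C(\C)N/C(C)=N/C`? What energy separates them at each level?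

A: The geometry's own level has a reaction energy of -3.5 kcal/mol in electronic energy between the minima at the two ends of the path at B3LYP-D3(BJ)/def2-SVP in the gas phase. Next comes a reaction energy of -4.7 kcal/mol in electronic energy between the minima at the two ends of the path at B3LYP/def2-SVP//B3LYP-D3(BJ)/def2-SVP in the gas phase. The third entry is a reaction energy of -2.2 kcal/mol in electronic energy between the minima at the two ends of the path at M06-2X/def2-TZVP//B3LYP-D3(BJ)/def2-SVP in the gas phase.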